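I start with what the forecaster could see. It had the two structures, the bonds that change, the level and the medium. It had no number from the calculation: no energy, no length, no bond order. So I begin where it began, with the drawing.

The step as drawn is `CCC[CH2:4][OH:7].COC[CH:2]=[O:9]>>CCC[CH:4]=[O:7].COC[CH2:2][OH:9]`.

The step drawn here, read from left to right, is an uncatalysed transfer of two hydrogens from an alcohol to a carbonyl group.

Partner A is `CCC[CH2:4][OH:7]`, which bears H7, C4, H4 and O7, and partner B is `COC[CH:2]=[O:9]`, which bears C2 and O9.

I read the atoms one by one. C4 carries O7 and H4. O7 carries H7. C2 is double-bonded to O9. Partner A has a chain of four carbons that ends at C4. Partner B has a methoxy group on the carbon next to C2. The chain and the methoxy group carry no changing bond, so I set them aside.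

Now the right-hand side. The former H4 sits on C2 and the former H7 sits on O9. So H4 has to leave C4 and H7 has to leave O7. Two bonds form, H4-C2 and H7-O9. Two bonds break, H4-C4 and O7-H7. C4-O7 rises to a double bond. C2-O9 drops to a single bond. That settles the atoms.

Now the forecaster's reasoning, before any number. The forecaster pictured H4 moving as a hydride from C4 to C2. It pictured H7 moving as a proton from O7 to O9. The forecaster reasoned that no metal or acid would polarize the carbonyl. The hydride would have to leave a covalent carbon-hydrogen bond and attack a neutral carbonyl carbon. The forecaster judged that to be costly in itself. The forecaster expected a further cost in entropy from bringing two molecules into one tight cyclic arrangement. The forecaster concluded with one figure for the barrier in free energy.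

The forecaster thought the two sides closely matched. It expected the exchange to be close to balanced in energy. The forecaster concluded that the transition state should sit centrally on the path. The forecaster reasoned that proton motion between two oxygens should run ahead of the heavier hydride shift between carbons. It expected H7-O9 to be further along than H4-C4, and it guessed a length for each.

Now the calculation. Unless something else is named, an energy here is a free energy (harmonic, 1 M) at M06-2X/def2-TZVP on geometries from B3LYP-D3(BJ)/def2-SVP in the gas phase and a barrier is counted from the separated molecules.

How many stages are there? The path has a single stage.

Next I compare the two ends of the step. The calculation has a reaction energy that comes to -5.4 kcal/mol in free energy (harmonic, 1 M) between the separate, relaxed molecules of the two sides at M06-2X/def2-TZVP//B3LYP-D3(BJ)/def2-SVP in the gas phase.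

How high is the climb? I take two readings. One reading is a barrier of 16.8 kcal/mol in electronic energy above the separated molecules at B3LYP-D3(BJ)/def2-SVP in the gas phase. The second reading is a barrier of 30.8 kcal/mol in free energy (harmonic, 1 M) above the separated molecules at M06-2X/def2-TZVP//B3LYP-D3(BJ)/def2-SVP in the gas phase. The blind forecast of 47.0 kcal/mol for the barrier in free energy (harmonic, 1 M) above the separated molecules at M06-2X/def2-TZVP//B3LYP-D3(BJ)/def2-SVP in the gas phase lies 16.2 kcal/mol over the calculated value.

What does each partner pay to reach that shape? The electronic distortion energy of partner B at B3LYP-D3(BJ)/def2-SVP in the gas phase, 14.8 kcal/mol, is smaller than that of partner A, 45.4 kcal/mol. Against those two costs stands an electronic interaction energy of -43.3 kcal/mol between the two distorted partners at the transition state at B3LYP-D3(BJ)/def2-SVP in the gas phase.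

I turn to the orbitals of the two partners. Partner A brings the HOMO of partner A at -7.2 eV at B3LYP-D3(BJ)/def2-SVP and the LUMO of partner A at 1.4 eV at B3LYP-D3(BJ)/def2-SVP. Partner B brings the HOMO of partner B at -7.2 eV at B3LYP-D3(BJ)/def2-SVP and the LUMO of partner B at -0.9 eV at B3LYP-D3(BJ)/def2-SVP. Which pairing sits closer? The gap from the HOMO of partner A to the LUMO of partner B at B3LYP-D3(BJ)/def2-SVP, 6.3 eV, is smaller than the gap from the HOMO of partner B to the LUMO of partner A at B3LYP-D3(BJ)/def2-SVP, 8.5 eV.

Now the geometry, one hydrogen at a time. I go to C4. The path begins with H4-C4 measuring 1.11 Å at the reactant end of the path and comes to H4-C4 measuring 1.34 Å at the transition state. The forecast of 1.38 Å for H4-C4 is 0.04 Å longer than the calculated value and counts as a hit.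

The other hydrogen comes next. The optimised structures have H7-O9 measuring 0.97 Å at the product end of the path and H7-O9 measuring 1.21 Å at the transition state. The forecast of 1.18 Å for H7-O9 is 0.03 Å shorter than the calculated value and counts as a hit.

Two lengths remain to complete the set. The transition state has H4-C2 measuring 1.32 Å and O7-H7 measuring 1.17 Å.

I want a second measure beside the lengths. By bond order is meant the Wiberg bond order in the IAO basis, by charge the IAO charge, at B3LYP-D3(BJ)/def2-SVP.

I take the bonds in pairs. The forming pair shows H4-C2 with a bond order of 0.47 at the transition state and H7-O9 with a bond order of 0.42. For the breaking pair, the bond order of H4-C4 at the transition state, 0.45, and that of O7-H7, 0.46, are about the same. The two carbon-oxygen bonds show C4-O7 with a bond order of 1.31 at the transition state and C2-O9 with a bond order of 1.32.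

How far has each bond come at the top? H4-C2 has covered 50% of the way to its product bond order, and H7-O9 has covered 47% of the way to its product bond order. H4-C4 has covered 52% of the way to its product bond order, and O7-H7 has covered 47% of the way to its product bond order. On average the four forming and breaking bonds stand at 49% of their change in bond order. The calculation also has a synchronicity of 0.97 at the transition state. The blind forecast that the transition state would be central holds: the transition state is central.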